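`C(/c1ccccc1)=C1/[CH2:3][N:6]([C:1]([CH3:4])=[O:2])[CH2:5][C@H]2[C@H](c3ccccc3)N(C)N=C21`

A five-membered ring with two adjacent nitrogens and a six-membered ring holding N6 share one carbon-carbon edge: `C(/c1ccccc1)=C1/[CH2:3][N:6]([C:1]([CH3:4])=[O:2])[CH2:5][C@H]2[C@H](c3ccccc3)N(C)N=C21`. The five-membered ring carries a methyl on one nitrogen and a phenyl on the carbon beside that nitrogen, while the six-membered ring carries a benzylidene group on the carbon bonded to C3.

Both geometries and energies were taken from OrbMol v2 (a neural network potential).

The moving part is C1-N6, the bond joining the acetyl group to the ring nitrogen.

No bond forms or breaks: this is a turn about the carbon-nitrogen bond in a tertiary amide.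

On N6 sit C3 and C5, both ring methylene carbons, and on C1 sit O2 and the methyl carbon C4. C3 leads to the benzylidene-bearing carbon, C5 to the ring-fusion carbon.

The drawing leaves a few things open. Which methylene faces O2 at each end? Where do the groups on N6 go during the turn? What happens to C1-N6 at the top, and does N6 keep its three bonds in one plane there? Do C1-O2 and C1-C4 respond at all? And how much energy does the turn cost?

The side of O2 is held by C5 at the start and by C3 at the end. The torsion O2-C1-N6-C3 is about 160° at the start, 62° at the saddle point and about 0° at the end. The torsion O2-C1-N6-C5 is about 10° at the start, -68° in the transition structure and about 175° at the end. At the saddle point both groups on N6 lean toward O2, one on each face of the carbonyl plane.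

Now the bonds and the nitrogen. C1-N6 comes to 1.44 Å at the saddle, against 1.37 Å at the start and 1.37 Å at the end. The angle sum at N6 reads about 340° at the transition state, against 353° at the start and 360° at the end. C1-O2 is 1.22 Å at the start, 1.20 Å at the transition state and 1.22 Å at the end. At the transition state C1-C4 measures 1.50 Å; it is 1.51 Å at the start and 1.51 Å at the end.

The potential imitates ωB97M-V in def2-TZVPD.

Now the energies, all on one scale.

Barriers count from the first minimum, in gas-phase electronic energy.

The path crosses a saddle point 19.3 kcal/mol above the start.

A single initial conformer underlies the barrier.

The step ends 2.5 kcal/mol above its start. That leaves 16.8 kcal/mol for the reverse step.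

Just one of the two ways over the top was computed.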